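`N#C/[CH:8]=[CH:9]/[CH:5]=[CH2:7].C[N:6]=[O:4]>>C[N:6]1[C@H:8](C#N)[CH:9]=[CH:5][CH2:7][O:4]1`

`[CH2:8]=[CH:9][CH:5]=[CH2:7].C[N:6]=[O:4]>>C[N:6]1[CH2:8][CH:9]=[CH:5][CH2:7][O:4]1`

As drawn, from left to right, either reaction is a hetero-Diels-Alder reaction of a diene with a heterodienophile.

In both the cyano member and the hydrogen member, the partner of the diene is nitrosomethane, with a methyl group on N6 and a double bond from N6 to O4. The diene in each is a chain of four carbons in the sequence C8, C9, C5, C7, with double bonds at C8-C9 and C5-C7. Each reaction joins the ends of that chain to the partner: C8-N6 forms and C7-O4 forms. C8-C9 drops to a single bond, C5-C7 drops to a single bond, N6-O4 drops to a single bond, and C9-C5 rises to a double bond. No bond breaks outright. The one group that differs stands on C8, an atom that receives a new bond: the cyano member carries a cyano group there, the hydrogen member a hydrogen. Each product is a six-membered ring of N6, C8, C9, C5, C7 and O4, with the methyl group on N6 and the group of its member on C8.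

Both members' barriers are counted from the separated molecules; no structure is optimised anew for either level: the geometries are those of B3LYP-D3(BJ)/def2-SVP; the barriers are given in electronic energy, in the gas phase; two barriers that lie 1.0 kcal/mol or less apart count as too close to call.

The barriers at B3LYP-D3(BJ)/def2-SVP are 7.4 kcal/mol for the cyano member and 4.5 kcal/mol for the hydrogen member; the hydrogen member's is the lower by 2.9 kcal/mol.

For the cyano member the barrier at B3LYP-D3(BJ)/def2-TZVP is 11.8 kcal/mol, for the hydrogen member it is 8.5 kcal/mol: the two lie 3.3 kcal/mol apart, and the hydrogen member has the lower barrier.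

The cyano member's barrier moves by +4.4 kcal/mol from B3LYP-D3(BJ)/def2-SVP to B3LYP-D3(BJ)/def2-TZVP, the hydrogen member's by +4.0 kcal/mol; the gap, the hydrogen member's barrier less the cyano member's, goes from -2.9 kcal/mol to -3.3 kcal/mol: a move of 0.4 kcal/mol.

Over 509 counted pairs, made of 516 reactions of this class, the median size of a barrier's move is 3.8 kcal/mol, that of a gap's move 0.3 kcal/mol; 0.9 kcal/mol or less is the move of eight gaps in ten; counted over the 357 pairs whose gap is called at B3LYP-D3(BJ)/def2-SVP: the same order at B3LYP-D3(BJ)/def2-TZVP in 334, the other order in 1, too close to call in 22; this pair is one of those counted.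

Turning to a further pair of the class, the gap at B3LYP-D3(BJ)/def2-SVP stands for the gap at B3LYP-D3(BJ)/def2-TZVP, give or take 0.9 kcal/mol in eight cases of ten; the barriers themselves move at least twice as far: 3.8 kcal/mol in the median against 0.3 kcal/mol; these numbers leave aside how near either level comes to the truth.

This pair's own move of the gap, 0.4 kcal/mol, lies within the 0.9 kcal/mol that covers eight cases of ten; the order of the two holds, with the hydrogen member the lower at B3LYP-D3(BJ)/def2-SVP as at B3LYP-D3(BJ)/def2-TZVP.

How often such an estimate holds was counted on some computed cases of the class; for further cases it may hold less often.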